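What can be read off the structures before anything is computed? The molecule `Fc1ccc([C:1]#[N+:7][CH2-:3])cc1` has a fluorophenyl group on C1, a nitrogen N7 with a formal positive charge next to it, and at C3 a bare methylene end with a formal negative charge. The molecule `c1ccc([C:6]#[CH:5])nc1` has a triple bond C5-C6, with a pyridyl ring on C6 and a hydrogen on C5. Each of the two molecules brings one reacting carbon that bears a ring and one that bears none.

Which end meets which? Two answers are possible, and each product as drawn holds a five-membered ring. In one path C1 meets C5 and C3 meets C6, and the new bonds are C1-C5 and C3-C6: `Fc1ccc([C:1]#[N+:7][CH2-:3])cc1.c1ccc([C:6]#[CH:5])nc1>>Fc1ccc([C:1]2=[N:7][CH2:3][C:6](c3ccccn3)=[CH:5]2)cc1`. This path goes by the name substituted carbon at unsubstituted carbon, named for C1 and C5. The other path joins C1 to C6 and C3 to C5: `Fc1ccc([C:1]#[N+:7][CH2-:3])cc1.c1ccc([C:6]#[CH:5])nc1>>Fc1ccc([C:1]2=[N:7][CH2:3][CH:5]=[C:6]2c2ccccn2)cc1`. Its name is substituted carbon at substituted carbon, for C1 and C6. The products differ in one point: the carbon C6 that bears the pyridyl ring is bonded to C3 in one and to C1 in the other.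

What could be guessed from the drawings alone? The forecaster reasoned that the filled orbital of the ring-bearing methylene molecule would sit mainly on C3. It thought that the pyridyl ring would polarise the triple bond and give C5 the largest coefficient in the empty orbital of the alkyne. The forecaster argued that matching the large coefficients would pair C3 with C5 and C1 with C6. It reasoned that the nucleophilic methylene end would attack the alkyne carbon remote from the pyridyl ring. The forecaster expected that the substituted carbon at substituted carbon path would have the lower barrier.

Unless something else is named, an energy here is an electronic energy at ωB97M-V/def2-TZVP on geometries from B3LYP-D3(BJ)/def2-SVP in the gas phase, and a barrier is counted from the separated molecules. The blind forecast that the substituted carbon at substituted carbon path would have the lower barrier does not hold: the barrier in electronic energy above the separated molecules at ωB97M-V/def2-TZVP//B3LYP-D3(BJ)/def2-SVP in the gas phase on the substituted carbon at substituted carbon path, 6.8 kcal/mol, and that on the substituted carbon at unsubstituted carbon path, 5.9 kcal/mol, are about the same.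

Barriers alone leave open what the saddle points look like. How far apart do the reacting carbons stand there? C3-C6 at the transition state of the substituted carbon at unsubstituted carbon path, 2.62 Å, is longer than C1-C5, 2.36 Å. On the other pairing, C1-C6 at the transition state of the substituted carbon at substituted carbon path, 2.53 Å, is longer than C3-C5, 2.43 Å.

What does the gap between the two barriers amount to? The barrier in electronic energy above the separated molecules at ωB97M-V/def2-TZVP//B3LYP-D3(BJ)/def2-SVP in the gas phase of the substituted carbon at unsubstituted carbon path and that of the substituted carbon at substituted carbon path lie 0.9 kcal/mol apart, which counts as about the same. Can a path be named from that? The substituted carbon at unsubstituted carbon path and the substituted carbon at substituted carbon path lie too close to name a winner.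

What, then, sets the two saddle points apart? Any statement on how much of a new bond exists needs a measure. Bond orders are Wiberg bond orders in the IAO basis, at B3LYP-D3(BJ)/def2-SVP. On the share of the change made by the forming bonds, the mean share of their change in bond order that the two forming bonds have made at the transition state of the substituted carbon at substituted carbon path, 18%, and that at the transition state of the substituted carbon at unsubstituted carbon path, 18%, are about the same. Where along the way do the saddle points stand? The transition state is early in both paths. And how do the two forming bonds of each path compare with one another? The synchronicity at the transition state of the substituted carbon at unsubstituted carbon path, 0.80, is larger than that at the transition state of the substituted carbon at substituted carbon path, 0.73.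

What of the products at the far side of each saddle point? The reaction energy in electronic energy between the separate, relaxed molecules of the two sides at ωB97M-V/def2-TZVP//B3LYP-D3(BJ)/def2-SVP in the gas phase on the substituted carbon at substituted carbon path, -96.7 kcal/mol, is higher than that on the substituted carbon at unsubstituted carbon path, -100.1 kcal/mol. And the barriers at the level that supplied the geometries? The barrier in electronic energy above the separated molecules at B3LYP-D3(BJ)/def2-SVP in the gas phase on the substituted carbon at substituted carbon path, 2.3 kcal/mol, and that on the substituted carbon at unsubstituted carbon path, 2.1 kcal/mol, are about the same.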